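Which bonds does this step make and lose, and what stands at its reacting atoms? The reactant, `C[C:7](=[CH2:1])[CH-:2][N+:6]#[C:8]C(F)(F)F`, is an open chain: a trifluoromethyl group sits on C8, a methyl group sits on C7, and C1 is a methylene end. The product, `C[C:7]1=[CH:2][N:6]=[C:8](C(F)(F)F)[CH2:1]1`, is a five-membered ring of C7, C2, N6, C8 and C1, with no formal charge. As drawn, from left to right, this step is a 1,5-electrocyclisation of a C-vinyl nitrile ylide.

In the reactant, C7 is double-bonded to C1 and single-bonded to C2. C2 bears one hydrogen and the formal negative charge; its neighbour N6 bears the formal positive charge and is triple-bonded to C8. The one new bond is C8-C1, which closes the ring. None of the drawn connections breaks. C7-C1 drops to a single bond, and C2-C7 rises to a double bond. On the product side, C8 is double-bonded to N6 and single-bonded to C1, beside its trifluoromethyl group, and both formal charges are gone.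

The comparison is of electronic energies in the gas phase; each reaction energy is taken between the reactant and the product, each at its lowest located minimum; the geometries come from B3LYP-D3(BJ)/def2-SVP and stay the same at both levels. At M06-2X/def2-TZVP this step's reaction energy is -46.4 kcal/mol; at ωB97M-V/def2-TZVP it is -49.6 kcal/mol; the shift is -3.2 kcal/mol. Over 99 counted steps of this class, shifts run from -4.2 kcal/mol to -3.2 kcal/mol in eight cases of ten, with a median of -3.9 kcal/mol; among those counted, this step lies at the upper end of that span. For a further step in this class, take 3.9 kcal/mol off the value at M06-2X/def2-TZVP, and the result estimates that step's reaction energy at ωB97M-V/def2-TZVP; 0.7 kcal/mol is the margin, that span's farthest reach from its median; it is the shift's spread that the margin measures: how near either level comes to the true value is another matter. On this step: -46.4 kcal/mol less 3.9 kcal/mol gives -50.3 kcal/mol, against -49.6 kcal/mol at ωB97M-V/def2-TZVP; the difference, 0.7 kcal/mol, is inside the margin.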